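The forecaster could see the structures, the bonds that change, the level and the medium; it could see no number of the calculation. The step as drawn is `FC(F)(F)c1cs[c:8]([N:6]=[N+:9]=[N-:4])[n:7]1>>FC(F)(F)c1cs[c:8]2[n:6][n:9][n:4][n:7]12`. As drawn, from left to right, this step is an azide-tetrazole ring closure. The reactant has one five-membered ring with sulfur and one nitrogen in it. A trifluoromethyl group stands on the ring carbon next to that nitrogen, and an azide chain stands on the carbon between sulfur and nitrogen. In the labels that carbon is C8 and the ring nitrogen is N7. The chain runs from C8 through N6 and N9 to N4, its free end. N7-N4 is the new bond that closes the ring, and no bond in the drawing breaks. The drawn product has two five-membered rings sharing one edge, and the chain has become part of one of them.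

The forecaster reasoned that the ring would hold the azide close to N7, so that bringing the two ends together should be cheap. It expected a cost all the same, since the azide would have to bend from its linear shape. The forecaster thought the trifluoromethyl group would drain electron density from the ring, and it reasoned that a weaker nucleophile at N7 should push the barrier up somewhat. The forecaster concluded that these points together would fix one figure for the barrier. The forecaster expected N7-N4 at the transition state to lie about midway between the separation in the reactant and the final single bond, and it expected the transition state to be central.

Now to the result, and the barrier comes first. Unless something else is named, an energy here is an enthalpy at B3LYP-D3(BJ)/def2-TZVP on geometries from B3LYP-D3(BJ)/def2-SVP in the gas phase, and a barrier is counted from the minimum at the reactant end of the path. For the step as drawn, the calculation arrives at a barrier in enthalpy above the minimum at the reactant end of the path at B3LYP-D3(BJ)/def2-TZVP//B3LYP-D3(BJ)/def2-SVP in the gas phase that comes to 24.7 kcal/mol. The blind forecast of 23.0 kcal/mol for the barrier in enthalpy above the minimum at the reactant end of the path at B3LYP-D3(BJ)/def2-TZVP//B3LYP-D3(BJ)/def2-SVP in the gas phase was 1.7 kcal/mol too low, which counts as a hit. The whole step comes with a reaction energy in enthalpy between the minima at the two ends of the path at B3LYP-D3(BJ)/def2-TZVP//B3LYP-D3(BJ)/def2-SVP in the gas phase that comes to 11.1 kcal/mol.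

Next comes the length of the new bond. The optimised structures have N7-N4 at 1.35 Å at the product end of the path and N7-N4 at 1.89 Å at the transition state. The forecast of 2.05 Å for N7-N4 was 0.16 Å too long.

Then the bonds themselves, with one definition to begin. By bond order is meant the Wiberg bond order in the IAO basis, by charge the IAO charge, at B3LYP-D3(BJ)/def2-SVP. How far has the new bond come? It shows an N7-N4 bond order of 0.52 at the transition state, and N7-N4 has covered 43% of the way to its product bond order. The neighbouring bonds of the chain and the ring carry a C8-N6 bond order of 1.27, an N9-N4 bond order of 2.06 and a C8-N7 bond order of 1.43. The two atoms that join are worth a look as well. For the ring nitrogen the calculation has N7 with a charge of -0.32 e at the reactant end of the path and N7 with a charge of -0.20 e at the transition state. The chain end shows N4 with a charge of -0.10 e at the reactant end of the path and N4 with a charge of -0.03 e at the transition state. Along the path the bonds change in one stage. As to the look of the transition state, the blind forecast that the transition state would be central holds: the saddle point is central.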